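`[CH2:3]=[N+:8]=[N-:7].O=[N+]([O-])/[CH:4]=[CH:6]/C1CC1>>O=[N+]([O-])[C@H:4]1[CH2:3][N:8]=[N:7][C@@H:6]1C1CC1`

`[CH2:3]=[N+:8]=[N-:7].CC(C)(C)/[CH:6]=[CH:4]/[N+](=O)[O-]>>CC(C)(C)[C@@H:6]1[N:7]=[N:8][CH2:3][C@H:4]1[N+](=O)[O-]`

The two reactions drawn here belong to one class: read from left to right, each is a 1,3-dipolar cycloaddition of a diazo compound to an alkene.

What stays the same in both reactions is the diazo partner, diazomethane: a methylene carbon, C3, joined to the central nitrogen N8, which is joined to the end nitrogen N7. The alkene partner is built alike in the two as well: a carbon-carbon double bond between C4 and C6, with a nitro group on C4. In the cyclopropyl member, C6 carries a cyclopropyl ring, attached through one of its ring carbons; in the tert-butyl member, C6 carries a tert-butyl group, attached through its central carbon. That group is the one change, and it stands directly on C6, an atom that gains a bond in the reaction. Two bonds form in each member: C3-C4, from the methylene carbon to the carbon with the nitro group, and N7-C6, from the end nitrogen to the carbon with the changed group. C4-C6 drops to a single bond, and so does C3-N8. N7 and N8 are joined by a double bond in the product as drawn. No atom leaves, so each product holds every atom of its two partners. The product is a ring of five atoms, three carbons and two nitrogens, in the order C3, C4, C6, N7, N8.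

One set of geometries, from the gas phase, serves both media; no lower barrier is named where the two lie within 1.0 kcal/mol; electronic energy and the level B3LYP-D3(BJ)/def2-SVP apply to every barrier here; a barrier means, for both members, the height above the separated molecules.

The barriers in the gas phase are 10.7 kcal/mol for the cyclopropyl member and 9.5 kcal/mol for the tert-butyl member: the two lie 1.2 kcal/mol apart, and the tert-butyl member has the lower barrier.

The cyclopropyl member comes to a barrier of 11.7 kcal/mol in a conductor-like polarizable continuum model of acetonitrile, the tert-butyl member to one of 10.1 kcal/mol: the tert-butyl member has the lower barrier, by 1.6 kcal/mol.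

The cyclopropyl member's barrier moves by +1.0 kcal/mol from the gas phase to the conductor-like model of acetonitrile, the tert-butyl member's by +0.6 kcal/mol; taken as the tert-butyl member's barrier less the cyclopropyl member's, the gap is -1.2 kcal/mol in the gas phase and -1.6 kcal/mol in the conductor-like model of acetonitrile, a move of 0.4 kcal/mol.

Taking the counted pairs of the class together, 122 pairs of 141 reactions, 0.8 kcal/mol is the median size of a barrier's move and 0.5 kcal/mol that of a gap's; eight of ten gaps move by 1.1 kcal/mol or less; the order that is called in the gas phase, in 101 pairs, stands in the conductor-like model of acetonitrile in 96, is turned round in none and is too close to call in 5; the count takes in this pair too.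

Where a further pair of the class comes in, what the gap is in the gas phase serves as the estimate in the conductor-like model of acetonitrile, and eight of ten stay within 1.1 kcal/mol of that; a barrier by itself moves by 0.8 kcal/mol in the median, more than a gap (0.5 kcal/mol) but less than twice as far; these numbers are on the change of medium alone, not on how true the continuum model is.

Worked on this pair: a move of 0.4 kcal/mol, within the allowance of 1.1 kcal/mol; the tert-butyl member has the lower barrier in the gas phase and in the conductor-like model of acetonitrile alike: the order holds.

How often such an estimate holds was counted on some computed cases of the class; for further cases it may hold less often.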